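`COC[CH2:5][OH:1].Clc1cccc([N:6]=[CH2:3])c1>>COC[CH:5]=[O:1].Clc1cccc([NH:6][CH3:3])c1`

`COC[CH2:5][OH:1].C1CC([N:6]=[CH2:3])C1>>COC[CH:5]=[O:1].C1CC([NH:6][CH3:3])C1`

As drawn, from left to right, either reaction is an uncatalysed transfer of two hydrogens from an alcohol to an imine.

The single change between the two structures is the group on N6: the 3-chlorophenyl member has a chlorinated benzene ring there, and the cyclobutyl member has a saturated carbocycle. The 3-chlorophenyl group carries its chlorine meta to the ring carbon attached to nitrogen; the cyclobutyl group is a ring of four carbons. Either group stands directly on N6, an atom that gains a bond in the reaction. The rest of the drawing is common to both members. The alcohol is methoxyethanol, a two-carbon chain with a methyl ether oxygen at one end and the hydroxyl oxygen O1 at the other; C5 carries O1 and H5, and O1 carries H1. The imine partner has a methylene end, C3, doubly bonded to N6. Two bonds break, H5-C5 and O1-H1, and two bonds form, H5-C3 and H1-N6. C5-O1 rises to a double bond, and C3-N6 drops to a single bond. The products are the aldehyde methoxyacetaldehyde, with C5 as its carbonyl carbon, and a secondary amine in which N6 bears the former H1, the varied group and a methyl group made up of C3 and the former H5.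

The kind of energy and the medium stay the same throughout: electronic energy, in the gas phase; no lower barrier is named where the two lie within 1.0 kcal/mol; both members' barriers are counted from the separated molecules; the geometries come from B3LYP-D3(BJ)/def2-SVP for both levels.

For the 3-chlorophenyl member the barrier at B3LYP-D3(BJ)/def2-SVP is 17.5 kcal/mol, for the cyclobutyl member it is 18.8 kcal/mol; the gap is 1.3 kcal/mol, and the lower barrier is the 3-chlorophenyl member's.

At ωB97M-V/def2-TZVP, the 3-chlorophenyl member has a barrier of 28.8 kcal/mol and the cyclobutyl member one of 30.3 kcal/mol; between the two lies a gap of 1.5 kcal/mol, the 3-chlorophenyl member being the lower.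

Set against B3LYP-D3(BJ)/def2-SVP, ωB97M-V/def2-TZVP moves the 3-chlorophenyl member's barrier by +11.3 kcal/mol and the cyclobutyl member's by +11.5 kcal/mol; the gap, the cyclobutyl member's barrier less the 3-chlorophenyl member's, goes from +1.3 kcal/mol to +1.5 kcal/mol: a move of 0.2 kcal/mol.

Across 192 counted pairs of 189 reactions in this class, barriers move by 11.0 kcal/mol in the median, gaps by 0.3 kcal/mol, each taken without its sign; in eight of ten pairs the gap moves by 0.7 kcal/mol at most; 103 of the pairs have a gap that is called at B3LYP-D3(BJ)/def2-SVP: at ωB97M-V/def2-TZVP the order is kept in 89 of these, turned round in none and too close to call in 14; this pair is one of those counted.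

Where a further pair of the class comes in, carry the gap over from B3LYP-D3(BJ)/def2-SVP to ωB97M-V/def2-TZVP unchanged and allow 0.7 kcal/mol, which covers eight cases of ten; against a gap's 0.3 kcal/mol, a barrier's own median move is 11.0 kcal/mol: twice as much or more; none of these numbers says how accurate either level is.

The gap of this pair moves by 0.2 kcal/mol, which lies within the 0.7 kcal/mol that covers eight cases of ten; the order of the two holds, with the 3-chlorophenyl member the lower at B3LYP-D3(BJ)/def2-SVP as at ωB97M-V/def2-TZVP.

How often such an estimate holds was counted on some computed cases of the class; for further cases it may hold less often.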